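What does this ring do when it gives up its sulfur, and how high is the barrier of that step?

Start from the groups on the reacting atoms in the reaction as drawn: `O=[S:8]1(=O)[CH2:7][CH:10]=[CH:9][CH:3]=[C:2](C2CC2)[CH2:5]1>>O=[S:8]=O.C1CC1[C:2](/[CH:3]=[CH:9]\[CH:10]=[CH2:7])=[CH2:5]`. The step drawn here, read from left to right, is a cheletropic loss of sulfur dioxide from a 2,7-dihydrothiepine 1,1-dioxide to a hexa-1,3,5-triene whose middle double bond is cis along the chain.

The reactant is a seven-membered ring of one sulfur and six carbons. S8 carries two oxygens, each by a double bond, and its two ring neighbours are the methylene carbons C7 and C5. C7 is joined to C10, which is double-bonded to C9. C5 is joined to C2, which is double-bonded to C3 and carries a cyclopropyl ring. C9 and C3 are joined by a single bond.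

In the step, C7-S8 breaks and C5-S8 breaks, and S8 leaves with its two oxygens as sulfur dioxide. C7-C10 rises to a double bond, C10-C9 drops to a single bond, C9-C3 rises to a double bond, C3-C2 drops to a single bond and C2-C5 rises to a double bond. The product is an open chain: C7 and C5 are now its two methylene ends, each bearing a double bond in place of sulfur, and C2 bears the cyclopropyl ring beside one of them.

In this class one molecule passes through the saddle point; level, geometries and harmonic frequencies: B3LYP-D3(BJ)/def2-SVP; an ideal gas, 298.15 K, 1 atm; barriers count from the reactant at its lowest located minimum. To reach a free energy of activation the electronic barrier is corrected for zero-point energy, for thermal enthalpy and, through minus the temperature times its change, for entropy. In free energy the barrier of this step reads 16.7 kcal/mol, in electronic energy 20.8 kcal/mol: they differ by the correction, -4.1 kcal/mol. One molecule keeps its translation and nearly all its rotation: the entropy term alone comes to -2.0 kcal/mol. Over 109 counted steps of the class: a median correction of -4.0 kcal/mol, -4.7 kcal/mol to -3.1 kcal/mol for four in five; this step's correction lies inside that range. For a further step of the class: its electronic barrier less 4.0 kcal/mol, margin 0.9 kcal/mol: enough in at least four of five counted steps. The rule's answer for this step is 16.8 kcal/mol, the calculated barrier 16.7 kcal/mol; they part by 0.1 kcal/mol: inside the margin. On the same geometries the more reliable ωB97M-V/def2-TZVP gives this step an electronic barrier of 37.5 kcal/mol.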